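Which bonds have to be made and which broken, atom by atom, in `[CH3:1][OH:6].Fc1cc(F)cc([C:7](C(F)F)=[O:5])c1>>[CH2:1]=[O:6].Fc1cc(F)cc([C@@H:7](C(F)F)[OH:5])c1`?

The step drawn here, read from left to right, is an uncatalysed transfer of two hydrogens from an alcohol to a carbonyl group.

H1-C7 and H6-O5 are the two that form; H1-C1 and O6-H6 are the two that break.

Which molecule holds the hydrogens that leave? The alcohol is methanol, `[CH3:1][OH:6]`. C1 bears O6 and three hydrogens, H1 among them, and O6 bears H6. H1 leaves from a carbon and H6 from an oxygen.

What receives them? The carbonyl compound is the ketone `[O:5]=[C:7](c1cc(F)cc(F)c1)C(F)F`. Its carbonyl carbon C7 is double-bonded to O5 and carries two further groups: a difluoromethyl group and a phenyl ring with a fluorine on each of the two positions meta to C7. Neither C7 nor O5 bears a hydrogen.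

Where does each hydrogen end up? H1 passes from C1 to C7, and H6 passes from O6 to O5.

What happens to the two bonds between the heavy atoms at the reacting centres? C1-O6 rises to a double bond, and C7-O5 drops to a single bond.

What comes out? The products are formaldehyde, `C=O`, and the alcohol `[OH:5][C@@H:7](c1cc(F)cc(F)c1)C(F)F`. C7 has become a stereocentre, drawn with one configuration.

The structures are the gas-phase ones throughout, and a solvent model is laid on them in single-point calculations; barriers are heights above the separated molecules; every barrier here is an electronic energy at B3LYP-D3(BJ)/def2-SVP.

From a conductor-like polarizable continuum model of acetonitrile to the SMD (solvation model based on density) continuum model of acetonitrile this step's barrier goes from 22.9 kcal/mol to 22.0 kcal/mol, a shift of -0.9 kcal/mol with the change of model.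

Taking the 249 counted steps of the class together, a median shift of -0.8 kcal/mol is found, and a span of -1.0 kcal/mol to -0.5 kcal/mol for eight of ten; this step belongs to those counted and lies within that span.

With a further step of the class in view, its barrier in the conductor-like model of acetonitrile less 0.8 kcal/mol stands for the one in the SMD model of acetonitrile; the margin on that is 0.3 kcal/mol (so far does the span reach from its median); that margin is on the change of model alone.

With this step's own numbers the rule reads 22.9 kcal/mol less 0.8 kcal/mol, or 22.1 kcal/mol, beside 22.0 kcal/mol computed in the SMD model of acetonitrile, and that leaves 0.1 kcal/mol, inside the margin; had nothing been taken off, 0.9 kcal/mol would lie between the two. On the same geometries the more reliable ωB97M-V/def2-TZVP puts this step's gas-phase barrier 9.2 kcal/mol higher than B3LYP-D3(BJ)/def2-SVP does.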